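Look at what is drawn in front of you. In both reactions the aldehyde `CC=O` meets a partner with a chain of two carbons and a nitrogen, joined by two double bonds: `C=[C:5]=[N:6]C` in the methyl member and `C=[C:5]=[N:6]N` in the amino member. What differs between them? One group, the one on N6: a methyl group in the first, an amino group in the second. Where does that group sit relative to the reacting atoms? Directly on one of them. You can read this from the reaction itself, `C[CH:9]=[O:2].C=[C:5]=[N:6]C>>C=[C:5]1[O:2][CH:9](C)[N:6]1C`. N6-C9 forms, C5-O2 forms, C9-O2 drops to a single bond and N6-C5 drops to a single bond. The product `C=[C:5]1[O:2][CH:9](C)[N:6]1C` carries a ring of four atoms, and N6 is one of them, with its group still attached.

What would you predict from the structures alone? The forecaster reasoned that the barrier would depend chiefly on how nucleophilic N6 would be toward C9. The forecaster thought a methyl group would offer N6 no further help. The forecaster argued that an amino group would set a second lone pair beside N6 and raise the energy of its donating orbital. The forecaster expected that neighbouring lone pair to spread out any positive charge arriving on N6. The forecaster reasoned that the amino group would also make C5 slightly more electrophilic toward O2. The forecaster expected the amino member to have the lower barrier and guessed a size for the gap.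

What follows is electronic energy at ωB97M-V/def2-TZVP on geometries from B3LYP-D3(BJ)/def2-SVP in the gas phase wherever nothing else is named, with each barrier counted from the complex of the two partners. Start with the order of the two barriers. The blind forecast that the amino member would have the lower barrier does not hold: the barrier in electronic energy above the complex of the two partners at ωB97M-V/def2-TZVP//B3LYP-D3(BJ)/def2-SVP in the gas phase for the methyl member, 38.9 kcal/mol, is lower than that for the amino member, 40.3 kcal/mol. The barrier in electronic energy above the complex of the two partners at ωB97M-V/def2-TZVP//B3LYP-D3(BJ)/def2-SVP in the gas phase of the amino member lies 1.4 kcal/mol above that of the methyl member. And the size of the gap? The blind forecast of 2.0 kcal/mol for the gap by which the amino member would lie below the other, both barriers taken in electronic energy above the complex of the two partners at ωB97M-V/def2-TZVP//B3LYP-D3(BJ)/def2-SVP in the gas phase, came out 3.4 kcal/mol too large.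

A second reading comes from the energies of the geometry calculation. The methyl member has a barrier for the methyl member of 38.7 kcal/mol in electronic energy above the complex of the two partners at B3LYP-D3(BJ)/def2-SVP in the gas phase. The amino member has a barrier for the amino member of 40.6 kcal/mol in electronic energy above the complex of the two partners at B3LYP-D3(BJ)/def2-SVP in the gas phase.

Now go to the transition state of each member. Charges are IAO charges and bond orders are Wiberg bond orders in the IAO basis, at B3LYP-D3(BJ)/def2-SVP. The group stands on N6. The next bond to ask about is N6-C9, and its partner in the ring is C5-O2. How do these two stand in each member? At the transition state of the methyl member, N6-C9 is further along than C5-O2, and at the transition state of the amino member, C9-N6 is further along than O2-C5. Where does each transition state sit along its path? The transition state is central in both members. What of the progress of the forming bonds, the charges on C9 and O2, and how evenly the bonds change? The two members are about the same in the mean share of their change in bond order that the two forming bonds have made, the charge on C9, the charge on O2 and the synchronicity, all at the transition state. And where does each step end? The reaction energy in electronic energy between the minima at the two ends of the path at ωB97M-V/def2-TZVP//B3LYP-D3(BJ)/def2-SVP in the gas phase for the methyl member, -10.3 kcal/mol, is higher than that for the amino member, -12.6 kcal/mol.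

Now turn your attention to the atoms of the carbon-nitrogen bond. Take N6, the atom that carries the group. The charge on N6 at the transition state of the methyl member, -0.07 e, is more negative than that at the transition state of the amino member, 0.02 e. Then go across to C5, the atom that bonds to O2. The charge on C5 at the transition state of the amino member, 0.23 e, is more negative than that at the transition state of the methyl member, 0.28 e. Does the charge on C5 go along with the barrier here?

In this pair the lower barrier in electronic energy above the complex of the two partners at ωB97M-V/def2-TZVP//B3LYP-D3(BJ)/def2-SVP in the gas phase goes with the more positive charge on C5 at the transition state.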